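In `C[C:7]1=[C:6](Cc2ccccc2)[CH2:4]C[CH2:5]1>>C[C:7]1=[CH:5]C[CH:4]=[C:6]1Cc1ccccc1.[H][H]` you have to make H4-H5 and break H4-C4 and C5-H5. As drawn, from left to right, this step is a loss of dihydrogen from a five-membered ring (a 1,4-elimination across the ring). What are you starting from? The reactant, `C[C:7]1=[C:6](Cc2ccccc2)[CH2:4]C[CH2:5]1`, is a cyclopentene with its ring double bond between C6 and C7. Which groups sit on that bond? C7 carries a methyl group and C6 a benzyl group. And where are the hydrogens that leave? C4 is the ring methylene attached to C6, C5 is the ring methylene attached to C7, and a third methylene links C4 to C5. Each of C4 and C5 starts with two hydrogens, and you take one from each. What is new in the product `C[C:7]1=[CH:5]C[CH:4]=[C:6]1Cc1ccccc1`? A cyclopentadiene ring, with one hydrogen left on C4 and one on C5. C4-C6 rises to a double bond, C7-C5 rises to a double bond, and C6-C7 drops to a single bond. Electronic energies in the gas phase, barriers from the reactant at its lowest located minimum; both levels on geometries from B3LYP-D3(BJ)/def2-SVP. This step's barrier reads 65.6 kcal/mol at M06-2X/def2-TZVP and 64.7 kcal/mol at ωB97M-V/def2-TZVP, a move by -0.9 kcal/mol. In its class 266 steps are computed alike, median move -1.1 kcal/mol; eight of ten moves range from -1.7 kcal/mol to -0.9 kcal/mol: this step lies at the upper edge of that span. For a next step of this class computed alike, add the class's median to its barrier at M06-2X/def2-TZVP and allow 0.6 kcal/mol either way for the barrier at ωB97M-V/def2-TZVP: for eight of ten or more of the counted steps the allowance was enough. With nothing added this step's barriers at M06-2X/def2-TZVP and at ωB97M-V/def2-TZVP lie 0.9 kcal/mol apart; with the median added the sum reads 64.5 kcal/mol and misses by 0.2 kcal/mol: within the allowance. The 266 steps counted include this step.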